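`Nc1n[c:11](O)[cH:2][nH:4]1>>NC1=N[C@H:11](O)[C-:2]=[NH+:4]1` is the first reaction, `C=[C:3]([CH:10]=O)/[C:8](O)=[C:9](\C)N>>C=[C:3]=[C:8](O)[C:9](C)(N)[CH:10]=O` the second reaction. Which has the higher barrier, the shift of a hydrogen from one ring carbon to the next or the shift of a formyl group along an open chain, and is the answer the same in electronic energy and in free energy?

The first reaction starts from a ring of five atoms, three carbons and two nitrogens. One carbon is bonded to both nitrogens and bears an amino group. Going round from it, there is a nitrogen with no hydrogen, then C11 with a hydroxyl group, then C2 with the hydrogen H2, then N4. N4 bears a hydrogen of its own and closes the ring back to the amino carbon.

What changes in this ring is the place of H2. C2-H2 breaks and C11-H2 forms: the hydrogen goes from one ring carbon to the ring carbon next to it. C11-C2, a double bond of the ring in the reactant, drops to a single bond. C2-N4 rises to a double bond.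

The product keeps the ring, the amino group and the hydroxyl group. C11 now has four single bonds, to the unlabelled ring nitrogen, to the oxygen of the hydroxyl group, to the former H2 and to C2, and it is drawn as a stereocentre. C2 is left with two neighbours, no hydrogen and a formal negative charge. N4 keeps its hydrogen and carries a formal positive charge. At the saddle point H2, C2 and C11 form a ring of three atoms, with N4 outside it.

The second reaction starts from an open chain. A terminal methylene group is joined by a double bond to C3. C3 also bears the formyl group, whose carbon is C10, and it has a single bond to C8. C8 bears a hydroxyl group and has a double bond to C9. C9 bears a methyl group and an amino group.

Here the formyl group is what moves. C3-C10 breaks and C9-C10 forms, and the group passes over C8 on its way from one carbon to the other. C8-C9 drops to a single bond. C8-C3 rises to a double bond.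

In the product C3 has a double bond on either side, one to the methylene carbon and one to C8: three carbons in a row joined by two double bonds. C9 now has four single bonds, to C8, to the methyl carbon, to the nitrogen of the amino group and to C10. The hydroxyl group stays on C8, and the formyl group keeps its own hydrogen and its oxygen. No formal charge is drawn anywhere. At the saddle point C3, C8, C9 and C10 form a ring of four atoms.

Read side by side, the drawings have several things in common. Each molecule bears an amino group and a hydroxyl group. In each, something leaves one carbon and arrives at another carbon of the same molecule, one double bond becomes single and one single bond becomes double. Each product is an isomer of its reactant, and each receiving carbon ends with four single bonds.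

The drawings part in many places too. One molecule is a ring with two nitrogens in it, the other a chain of carbons with a carbonyl group. One product is drawn with a pair of formal charges, the other with none. The hydrogen goes to the neighbouring atom, the formyl group to the next atom but one. As to what the migrating groups are, one or more of the bonds that form or break in the first reaction end at a hydrogen atom, in the second reaction none does; both start from one molecule and end as one.

All barriers here stand at ωB97M-V/def2-TZVP on geometries from B3LYP-D3(BJ)/def2-SVP in the gas phase; each barrier is counted from the minimum at the reactant end of the path. Zero-point and thermal terms come from a frequency calculation at B3LYP-D3(BJ)/def2-SVP, at 298.15 K.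

The barrier of the first reaction, kind by kind, in kcal/mol: 60.0 (electronic energy), 57.3 (with zero-point energy), 57.1 (enthalpy), 57.5 (free energy, harmonic, 1 atm), 57.5 (free energy, low modes after Grimme, 1 M). For the second reaction, in kcal/mol: 60.8 in electronic energy, 59.1 with zero-point energy, 58.7 as an enthalpy, 60.0 as a free energy (harmonic, 1 atm), 59.8 as a free energy (low modes after Grimme, 1 M).

Moving the standard state from 1 atm to 1 M leaves both free-energy barriers as they are: in each reaction one species goes in and one saddle point comes out. Apart from the standard state, the last step moves the first reaction's barrier by 0.0 and the second's by -0.2 kcal/mol: the low modes' treatment after Grimme.

For the hydrogen shift in the ring and the formyl shift in the chain, in electronic energy the two barriers lie within 1.0 kcal/mol of each other; in free energy (low modes after Grimme, 1 M) the second reaction's is the higher by 2.3 kcal/mol.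

The ring reaction hands a hydrogen from carbon to carbon within one molecule: -2.7 kcal/mol is the first reaction's zero-point step; the 830 reactions from one molecule, where a hydrogen goes from carbon to carbon, have a median of -3.7, with the first tenth at -5.2 and the last at -2.7 kcal/mol: it lies just at the last. Carbon atoms alone change partners in the chain, and among the 2,894 reactions from one molecule with no hydrogen among the atoms whose bonds form or break, whose changing bonds close a ring of four, the zero-point step has a median of -1.9 and its first and last tenth at -3.3 and -0.8 kcal/mol: the second reaction's, -1.7 kcal/mol, lies between these two tenths.

With the hydrogen shift beside the formyl shift, adding zero-point energy moves the first reaction's barrier by -2.7 and the second reaction's by -1.7 kcal/mol: the first reaction's step is the lower by 1.0 kcal/mol. Counted off the drawings, the ring reactant has five bonds to hydrogen and the chain reactant nine; the first reaction has five modes above 2,500 cm-1 in the reactant and four at the saddle point; the second has nine and nine; in both the first count equals the number of bonds to hydrogen atoms. C2-H2 is the bond to hydrogen that breaks, and the modes above 2,500 cm-1 move the first reaction's barrier by -4.6 and the second's by -0.5 kcal/mol: the first reaction's part is the lower by 4.1 kcal/mol; all other modes together move the first's by +1.9 and the second's by -1.2 kcal/mol. For a hydrogen shift paired with a shift among carbon atoms, the zero-point step is the lower where a hydrogen is among the atoms whose bonds form or break, as in 79 of 100 pairs of this kind. The modes above 2,500 cm-1 are the stretches of the bonds to hydrogen; in the first reaction the hydrogen whose bond breaks has no such stretch at the saddle point, and that stretch's zero-point energy comes off the barrier.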